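The reactant `[CH3:4][CH2:7][O:3][CH2:8]C1CC1` is an unsymmetrical ether. On one side of O3 stands C8, a methylene carbon that carries H8 and is attached directly to a cyclopropyl ring. On the other side stands an ethyl group: C7 is bonded to O3, and the terminal carbon C4 carries H4. The cyclopropyl ring appears unchanged in the products and takes no part in the bond changes.

The products are `C=C`, `[H][H]` and `O=CC1CC1`, and comparing them with the reactant fixes what has to happen in `C1CC1[CH2:8][O:3][CH2:7][CH3:4]>>[CH2:4]=[CH2:7].[H][H].C1CC1[CH:8]=[O:3]`. C4-H4, C7-O3 and C8-H8 break. H4-H8 forms, and the two hydrogen atoms leave as one molecule. C4-C7 rises to a double bond in the alkene, and O3-C8 rises to a double bond in the aldehyde. At the saddle point the reacting atoms H4, C4, C7, O3, C8 and H8 form a ring of six atoms.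

The saddle point and the minima on both sides of it were optimised at a single level; every other level treated below is a single point on those geometries. Two questions are then open. How high is the barrier for this fragmentation at each level? By how much does the number differ once the geometry's own level is exchanged for one of the others?

A convention comes before any energy: the level is B3LYP-D3(BJ)/def2-SVP in the gas phase and the energies are given in electronic energy, unless something else is named; a barrier is counted from the minimum at the reactant end of the path.

For the barriers, on the geometries optimised at B3LYP-D3(BJ)/def2-SVP, the saddle point's and those of the minima on both sides, the barrier in electronic energy above the minimum at the reactant end of the path in the gas phase comes to 71.9 kcal/mol at B3LYP-D3(BJ)/def2-SVP, 80.9 kcal/mol at M06-2X/def2-TZVP and 78.9 kcal/mol at ωB97M-V/def2-TZVP.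

The reaction energies form a separate matter. The geometry's own level yields a reaction energy in electronic energy between the minima at the two ends of the path at B3LYP-D3(BJ)/def2-SVP in the gas phase that comes to 36.6 kcal/mol. The first of the single-point levels returns a reaction energy in electronic energy between the minima at the two ends of the path at M06-2X/def2-TZVP//B3LYP-D3(BJ)/def2-SVP in the gas phase that comes to 38.6 kcal/mol. With the remaining level one obtains a reaction energy in electronic energy between the minima at the two ends of the path at ωB97M-V/def2-TZVP//B3LYP-D3(BJ)/def2-SVP in the gas phase that comes to 36.9 kcal/mol.

The shifts of the barrier against the geometry's own level are taken in the same order of levels. To begin, in electronic energy in the gas phase, the change from B3LYP-D3(BJ)/def2-SVP to M06-2X/def2-TZVP//B3LYP-D3(BJ)/def2-SVP raises the barrier, counted from the minimum at the reactant end of the path, by 9.0 kcal/mol. For the other level, in electronic energy in the gas phase, the change from B3LYP-D3(BJ)/def2-SVP to ωB97M-V/def2-TZVP//B3LYP-D3(BJ)/def2-SVP raises the barrier, counted from the minimum at the reactant end of the path, by 7.0 kcal/mol.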